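Read from `CO[CH2:6][C:4][Cl:3]>>CO/[CH:6]=[CH:4]/[Cl:3]`, the bond to be made is H6-C4 and the bond to be broken is H6-C6.

As drawn, from left to right, this step is a 1,2-shift of hydrogen in a singlet carbene.

What is the reactant? It is `CO[CH2:6][C:4][Cl:3]`, a neutral open chain with no ring and no formal charge. A methyl group is joined to an oxygen, that oxygen is joined to C6, C6 is joined to C4, and Cl3 ends the chain on C4.

Which atom is the carbene carbon? That atom is C4. As drawn it carries two bonds, one to C6 and one to Cl3, and it bears no hydrogen.

What sits at the other reacting carbon? C6 carries four bonds as drawn: one to C4, one to the methoxy oxygen, one to H6 and one to a second hydrogen that has no label. The methoxy group is the one substituent on C6 apart from its two hydrogens.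

Which atoms change partners? H6 alone does. It starts on C6 and ends on C4, and these two carbons are directly bonded in the reactant, so its old and new partners are neighbours. The unnamed hydrogen and the methoxy group remain on C6.

What happens between the two carbons and at the chlorine? C6-C4 is drawn as a single bond in the reactant, and in the product C6-C4 rises to a double bond. Between C4 and Cl3 the drawing keeps a single line on both sides.

What is new in the product? In `CO/[CH:6]=[CH:4]/[Cl:3]` the new bonds are H6-C4 and the double bond C6-C4. C4 now bears Cl3 and the former H6, C6 bears the methoxy group and one hydrogen, and the methoxy group and Cl3 are drawn on opposite sides of the double bond.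

In this class one molecule passes through the saddle point; level, geometries and harmonic frequencies: B3LYP-D3(BJ)/def2-SVP; an ideal gas, 298.15 K, 1 atm; barriers count from the reactant at its lowest located minimum. Added here are the changes in zero-point energy and thermal enthalpy and the entropy term, which is minus the temperature times the change in entropy. 5.2 kcal/mol in electronic energy, 4.0 kcal/mol in free energy: a correction of -1.2 kcal/mol. In the 117 reactions counted for this class the median correction is -1.6 kcal/mol, four in five from -2.6 kcal/mol to -0.8 kcal/mol; here it lies inside that range. What to try on a further reaction of the class: take off 1.6 kcal/mol, allow a margin of 1.0 kcal/mol; at least four cases in five stayed inside that. Here: 3.6 kcal/mol with the median correction, 4.0 kcal/mol by the calculation: 0.4 kcal/mol apart, inside the margin.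

How often such an estimate holds was counted on some computed cases of the class; for further cases it may hold less often.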